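In `Cl[C:1]#[N+:7][O-:2]` a chlorine atom sits on C1, which is joined by a triple bond to the positively charged N7; N7 in turn carries the negatively charged O2. The three atoms C1, N7 and O2 form a chain whose two ends are free to bond. In `O=C(C1CC1)[CH:4]=[CH2:3]` the carbon-carbon double bond runs between the unsubstituted methylene end C3 and C4, and C4 bears a carbonyl group whose other side holds a cyclopropyl ring.

The product `O=C(C1CC1)[C@H:4]1[O:2][N:7]=[C:1](Cl)[CH2:3]1` tells which ends have met. C1-C3 forms and O2-C4 forms, so the chlorine-bearing carbon is joined to the methylene end and the oxygen to the carbon next to the carbonyl group. Two bonds form and none breaks. C1-N7 drops to a double bond and C3-C4 drops to a single bond. At the saddle point the reacting atoms form a ring of five atoms, and the carbonyl group is s-cis to the reacting C3-C4 double bond.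

All structures, the saddle point and the minima on both sides, were optimised at B3LYP-D3(BJ)/def2-SVP in the gas phase, and every other level is a single point on those structures. What stays open is a matter of energy. How high is the barrier at the level of the geometries? What does each of the other two levels make of the same step? How large is the energy of reaction at each of them? And by how much does each of the other levels differ in the barrier from the geometry's own?

A convention comes before any energy: the level is B3LYP-D3(BJ)/def2-SVP in the gas phase and the energies are given in electronic energy, unless something else is named; a barrier is counted from the separated molecules. For the barrier, with the saddle point and the minima on both sides kept as optimised at B3LYP-D3(BJ)/def2-SVP, the barrier in electronic energy above the separated molecules in the gas phase comes to 0.3 kcal/mol at B3LYP-D3(BJ)/def2-SVP, 7.9 kcal/mol at M06-2X/def2-TZVP and 5.2 kcal/mol at ωB97M-V/def2-TZVP.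

The reaction energies form the second set. At the level of the optimisation the cycloaddition has a -53.3 kcal/mol reaction energy in electronic energy between the separate, relaxed molecules of the two sides at B3LYP-D3(BJ)/def2-SVP in the gas phase. The first single-point level yields a -56.9 kcal/mol reaction energy in electronic energy between the separate, relaxed molecules of the two sides at M06-2X/def2-TZVP//B3LYP-D3(BJ)/def2-SVP in the gas phase. The second single-point level yields a -60.9 kcal/mol reaction energy in electronic energy between the separate, relaxed molecules of the two sides at ωB97M-V/def2-TZVP//B3LYP-D3(BJ)/def2-SVP in the gas phase.

The shifts against the geometry's own level come in the same order of levels. For the first, in electronic energy in the gas phase, the change from B3LYP-D3(BJ)/def2-SVP to M06-2X/def2-TZVP//B3LYP-D3(BJ)/def2-SVP raises the barrier, counted from the separated molecules, by 7.5 kcal/mol. For the second, in electronic energy in the gas phase, the change from B3LYP-D3(BJ)/def2-SVP to ωB97M-V/def2-TZVP//B3LYP-D3(BJ)/def2-SVP raises the barrier, counted from the separated molecules, by 4.8 kcal/mol.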